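`O=C(C(F)(F)F)/[C:6](=[CH:8]/[CH:1]=[CH2:4])[CH:3]=[CH2:7]>>O=C(C(F)(F)F)[C:6]1=[CH:3][CH2:7][CH2:4][CH:1]=[CH:8]1`

`N#Cc1cccc(/[C:6](=[CH:8]/[CH:1]=[CH2:4])[CH:3]=[CH2:7])c1>>N#Cc1cccc([C:6]2=[CH:3][CH2:7][CH2:4][CH:1]=[CH:8]2)c1`

Read from left to right, both reactions drawn here are of one class: each is a 6 pi electrocyclic ring closure.

The reacting skeleton is the same in the trifluoroacetyl member and the 3-cyanophenyl member: an open-chain triene whose six carbons run C4, C1, C8, C6, C3, C7, with double bonds drawn at C4-C1, C8-C6 and C3-C7. C4 and C7 are the two methylene ends of that chain. In both reactions C4-C7 forms, and that is the one new bond; no bond breaks outright. C4-C1, C8-C6 and C3-C7 drop to a single bond. C1-C8 and C6-C3 rise to a double bond.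

The one thing changed is the group on C6. In the trifluoroacetyl member, C6 carries a ketone carbonyl carbon that bears a trifluoromethyl group. In the 3-cyanophenyl member, C6 carries a benzene ring with a cyano group meta to the point of attachment. C6 is neither end of the new bond: C3 stands between it and C7, and C8 and C1 stand between it and C4. C6 gains no new neighbour, yet both of its chain bonds switch between single and double.

Each product is a six-membered carbon ring with two double bonds and two neighbouring methylene groups. The changed group stays in place on an alkene carbon of that ring.

The barriers are told in electronic energy, all of them at B3LYP-D3(BJ)/def2-SVP; the energies in both media rest on the geometries optimised in the gas phase; no lower barrier is named where the two lie within 1.0 kcal/mol; the zero of both barriers is the reactant at its lowest located minimum.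

The trifluoroacetyl member's barrier stands at 22.9 kcal/mol and the 3-cyanophenyl member's at 26.6 kcal/mol in the gas phase, a gap of 3.7 kcal/mol with the trifluoroacetyl member as the lower.

In a conductor-like polarizable continuum model of acetonitrile, the trifluoroacetyl member has a barrier of 22.9 kcal/mol and the 3-cyanophenyl member one of 26.6 kcal/mol: the trifluoroacetyl member has the lower one, by 3.7 kcal/mol.

With the change of medium the trifluoroacetyl member's barrier moves by 0.0 kcal/mol and the 3-cyanophenyl member's by 0.0 kcal/mol: taken as the 3-cyanophenyl member's barrier less the trifluoroacetyl member's, the gap is +3.7 kcal/mol before the change and after, no move to the tenth.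

For the 108 pairs counted in this class, which 88 reactions make up, the median size of a barrier's move is 0.2 kcal/mol, that of a gap's move 0.2 kcal/mol; 0.5 kcal/mol or less holds for eight of ten gaps; of the 74 pairs whose gap is called in the gas phase, the order is kept in the conductor-like model of acetonitrile by 67, turned round by none and too close to call for 7; the count holds this pair too.

If a further pair of this class is in question, the estimate of the gap in the conductor-like model of acetonitrile is the gap in the gas phase, to within 0.5 kcal/mol in eight cases of ten; the barriers themselves move no further in this class: 0.2 kcal/mol in the median against 0.2 kcal/mol; the 0.5 kcal/mol comes from the spread of the gaps' moves and holds nothing of the error of the continuum model.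

This pair's own move of the gap, 0.0 kcal/mol, lies within the 0.5 kcal/mol of eight in ten; the order of the two holds, with the trifluoroacetyl member the lower in the gas phase as in the conductor-like model of acetonitrile.

How often such an estimate holds was counted on some computed cases of the class; for further cases it may hold less often.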